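Here is what we have on the board: `COc1ccc(C2=C([C@:2](OC)([O-:6])[NH+:11]3CCCC3)CC[C@@H]2O)cc1.c1cc[nH:5][c:7](=[O:10])c1>>COc1ccc(C2=C([C@:2](OC)([OH:6])[N:11]3CCCC3)CC[C@@H]2O)cc1.c1cc[n:5][c:7]([OH:10])c1`.

The forecaster pictured the pyridone as a two-point shuttle that hands H5 to O6 and takes H11 from N11 onto O10. It reasoned that two charged centres on the one carbon C2 would let this ring of contacts form easily and would hold the partners close. The forecaster then turned to the energy. It argued that nothing around the molecules would stabilise the separated charges. The forecaster concluded that the reactants should lie high and that neutralising them should run strongly downhill. It judged that this should outweigh the price of what it mistook for the less favourable tautomer of the pyridone; in the gas phase the hydroxy form is in fact slightly the more stable. A strongly downhill step with short contacts set up in advance should meet an early barrier, and the forecaster put a figure on its height.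

Next came the two protons. The two transfers should be concerted but asynchronous. The forecaster reasoned that the alkoxide would be the strongest base present and that N5-H5 would be a fair acid, so H5 should lead. Losing H5 should make O10 much more basic, and that should draw H11 off N11. The forecaster expected N5-H5 to be clearly stretched at the transition state, with H5 near the midpoint but somewhat closer to N5. H11 should stay nearer N11, with a short contact to O10. The forecaster thought that contact would be much shorter than an ordinary one because the ammonium proton would be acidic and the pyridone oxygen would be turning anionic.

The drawing shows a proton relay through 2-pyridone that turns a zwitterionic tetrahedral adduct into the neutral one.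

Let us read the drawing for ourselves. C2 carries O6 with its formal negative charge, N11 with its formal positive charge and H11, and a methoxy group. N11 sits in a ring of five atoms. C2 also hangs on a five-membered carbon ring that bears a hydroxyl group and a methoxyphenyl group. The pyridone is a six-membered ring with H5 on N5 and with O10 as the carbonyl oxygen on C7. As drawn, O6-H5 and H11-O10 form, while N11-H11 and N5-H5 break. One product carries the former H5 on O6 and has a neutral N11, and the other carries the former H11 on O10.

Now the energies. The setting, unless another is named: electronic energy, OrbMol v2, the gas phase, with a barrier measured from the minimum at the reactant end of the path; at that end the molecules lie together as one complex. Geometries and energies were computed with OrbMol v2, a neural network potential.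

Across the step as a whole we find a -2.7 kcal/mol reaction energy, between the minima at the two ends of the path, where the products lie together as one complex. For the climb itself the calculation gives a barrier of 4.1 kcal/mol. The blind forecast of 2.0 kcal/mol for the barrier came out 2.1 kcal/mol too low. Only one starting conformer was followed.

Let us go to the geometry, and to H5 on the pyridone side. Here the calculation has N5-H5 at 1.05 Å at the reactant end of the path and N5-H5 at 1.34 Å at the transition state. The forecast of 1.25 Å for N5-H5 came out 0.09 Å too short.

On the oxygen side of that same proton we read O6-H5 at 1.16 Å at the transition state and O6-H5 at 0.99 Å at the product end of the path. The guess that H5 would be closer to N5 at the transition state did not hold, as it lies closer to O6. Around H11, at the ammonium nitrogen, we find N11-H11 at 1.04 Å at the reactant end of the path and N11-H11 at 1.09 Å at the transition state. N11-H11 at the transition state, 1.09 Å, is shorter than N5-H5, 1.34 Å.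

How far have the bonds changed? The Wiberg bond orders come from GFN2-xTB. For H5 we write down O6-H5 with a bond order of 0.50 at the transition state and N5-H5 with a bond order of 0.37. For H11 we write down N11-H11 with a bond order of 0.71 and H11-O10 with a bond order of 0.17. Among the heavy atoms the calculation shows C2-O6 with a bond order of 1.12, C2-N11 with a bond order of 0.82 and O10-C7 with a bond order of 1.41.

That leaves the distance at O10, where the optimised structures have H11-O10 at 1.00 Å at the product end of the path and H11-O10 at 1.52 Å at the transition state. The forecast of 1.45 Å for H11-O10 came out 0.07 Å too short. The potential was fitted to reproduce ωB97M-V/def2-TZVPD. The numbers include one correction fitted to DFT on like steps: the energy of the saddle point was lowered by three tenths of a kcal/mol.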